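`C[NH:5][CH:2]=O.C=[CH:1][O:6]N>>C=[CH:1][NH:5]C.N[O:6][CH:2]=O` Of the three places along the path, at which is the nitrogen atom of the formamide group most positive? The drawing shows a formamide with a methyl group on its nitrogen and a vinyl ether of hydroxylamine, whose oxygen links the vinyl carbon to an amino group. Two bonds form, N5-C1 and C2-O6, and two bonds break, C1-O6 and N5-C2; the reacting atoms make a ring of four at the transition state. As for the names of the two molecules, partner A is `C=[CH:1][O:6]N`, which bears C1 and O6, and partner B is `C[NH:5][CH:2]=O`, which bears C2 and N5. For both molecules, each end of the path is one complex in which the molecules lie side by side.

The IAO charges on the labelled atoms, at B3LYP-D3(BJ)/def2-SVP, in e, each at the reactant end of the path, at the transition state and at the product end: C1 0.08, 0.08, -0.02; O6 -0.27, -0.32, -0.24; C2 0.31, 0.32, 0.40; N5 -0.30, -0.19, -0.31. N5 is the nitrogen that bears the methyl group and one hydrogen and sits next to the formyl carbon, and N5 is more positive at the transition state than at either end of the path: by 0.11 e than at the reactant end, by 0.12 e than at the product end. The whole molecule around that nitrogen, methyl and formyl groups included, is counted next: partner B as a whole bears a net charge of +0.17 e at the transition state: it has given up that much negative charge to the other partner.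

Once more in the order reactant end of the path, transition state, product end, the bonds that change have these Wiberg orders (IAO basis, at B3LYP-D3(BJ)/def2-SVP): N5-C1 0.00, 0.61, 1.19; C2-O6 0.01, 0.39, 1.13; C1-O6 1.08, 0.52, 0.00; N5-C2 1.28, 0.85, 0.01. Over the bonds that form or break (N5-C1, C2-O6, C1-O6 and N5-C2) the synchronicity at the transition state comes to 0.86; at 1 all of them would have gone through the same share of their change in bond order. The vinyl carbon and the oxygen beside it lie in one molecule and the formyl carbon and its nitrogen in the other, and to reach its shape at the transition state partner A needs 55.5 kcal/mol of electronic energy and partner B 18.2 kcal/mol at B3LYP-D3(BJ)/def2-SVP in the gas phase: the larger part of the distortion is partner A's. Across the ring of four reacting atoms the calculation finds an electronic interaction energy of -13.7 kcal/mol between the two distorted partners at the transition state at B3LYP-D3(BJ)/def2-SVP in the gas phase. Added up over the changing bonds that end at one atom, the Wiberg orders at the reactant end of the path, at the transition state and at the product end come to: N5 (N5-C1 and N5-C2): 1.28, 1.46, 1.20, highest at the transition state. Where a labelled nitrogen or oxygen atom with two or more changing bonds is more positive at the transition state than at either end of the path, the sum of these bonds' orders is highest at the transition state, by 0.10 or more against both ends, in 97 of every 100 such atoms in the steps computed for this set as this one was, neither highest nor lowest by that much in 2, and lowest in 1; N5 belongs to the 97 with the highest sum at the transition state. For the exchange of the vinyl and formyl groups between nitrogen and oxygen the computed path has a 63.8 kcal/mol barrier in electronic energy above the separated molecules at ωB97M-V/def2-TZVP//B3LYP-D3(BJ)/def2-SVP in the gas phase.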